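Five atoms make up the ring in which the bonds change, and the drawn reaction shows which ones: `N#Cc1cccc([N:5]=[N+:1]=[N-:2])c1.CO/[CH:7]=[CH:9]/C>>CO[C@H:7]1[N:5](c2cccc(C#N)c2)[N:1]=[N:2][C@@H:9]1C`. As drawn, from left to right, this step is a 1,3-dipolar cycloaddition of an azide to an alkene.

The chain of three nitrogens belongs to the azide `N#Cc1cccc([N:5]=[N+:1]=[N-:2])c1`. N5 is attached to a benzene ring that carries a cyano group meta to it, N1 is the central nitrogen with the formal positive charge, and N2 is the terminal nitrogen with the formal negative charge. The alkene `C/[CH:9]=[CH:7]/OC` supplies the other two ring atoms: C7 bears the methoxy group and C9 bears the methyl group.

Two bonds form, N5-C7 and N2-C9. C7-C9 drops to a single bond, and N5-N1 drops to a single bond as well. The product `CO[C@@H:7]1[C@@H:9](C)[N:2]=[N:1][N:5]1c1cccc(C#N)c1` holds N5, N1, N2, C9 and C7 as its ring, with the benzene ring on N5, the methoxy group on C7 and the methyl group on C9. Each of the two new bonds joins one end of the nitrogen chain to one carbon of the alkene.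

What follows is electronic energy at B3LYP-D3(BJ)/def2-SVP in the gas phase, with each barrier counted from the complex of the two partners, wherever nothing else is named. Bond orders are Wiberg bond orders in the IAO basis.

The atoms to watch along the path are N5 and C7 on one side, N2 and C9 on the other. In the calculation, the point at 1% of the stretch of the path in which the bonds change has an electronic energy at B3LYP-D3(BJ)/def2-SVP in the gas phase of 12.1 kcal/mol above the complex of the two partners, with 2.59 Å for N5-C7 (bond order 0.04), 2.60 Å for N2-C9 (0.06).

Where does the transition state lie? The transition state is reached at 36% of the stretch of the path in which the bonds change. N5, C7, N2 and C9 are the atoms to look at there: the point at 36% of the stretch of the path in which the bonds change has an electronic energy at B3LYP-D3(BJ)/def2-SVP in the gas phase of 19.0 kcal/mol above the complex of the two partners, with 2.32 Å for N5-C7 (bond order 0.22), 2.04 Å for N2-C9 (0.42).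

How high does that transition state stand? The calculation gives a barrier that comes to 19.0 kcal/mol above the complex of the two partners, in electronic energy at B3LYP-D3(BJ)/def2-SVP in the gas phase. Right beside it stands a barrier that comes to 23.9 kcal/mol above the complex of the two partners, in electronic energy at ωB97M-V/def2-TZVP//B3LYP-D3(BJ)/def2-SVP in the gas phase.

Is that transition state early or late? Early or late is judged here by the bond orders: on average the two forming bonds have come 33% of their way at the transition state (early under 40%, late over 60%), which makes it early; the place on the way, in per cent of the stretch, is a second measure.

N5 and C7 are the atoms with the benzene ring and the methoxy group on them, N2 and C9 the terminal nitrogen and the carbon with the methyl group. Do N5-C7 and N2-C9 change together or one after the other? Along the path N2-C9 changes before N5-C7. N2-C9 is half changed at 40% of the stretch of the path in which the bonds change, and N5-C7 is half changed at 63% of that stretch.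

Which of the two has come further at the transition state? At the transition state, N2-C9 is further along than N5-C7. The path runs in one stage.

The path goes on beyond the point at 36% of the stretch of the path in which the bonds change: the energy there is still 42.1 kcal/mol above the minimum at the product end of the path. The step as a whole has a reaction energy of -23.1 kcal/mol between the minima at the two ends of the path, in electronic energy at B3LYP-D3(BJ)/def2-SVP in the gas phase.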